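Start with the ring as drawn, `O[c+:8]1[n-:9][c:2]([OH:7])[cH:3][nH:1]1`. It has five members: N1, C8, N9, C2 and C3. N1 carries a hydrogen and sits between C3 and C8. C8 is drawn with a positive charge and bears a hydroxyl group; its other neighbour, N9, is drawn with a negative charge. C2 bears the second hydroxyl group, through O7, and C3 next to it bears only a hydrogen.

The product is the open chain `O[C+:8]([N:9]=[C:2]=[CH:3][OH:7])[NH-:1]`. Reading one drawing against the other, three things happen in the same step. C3-N1 breaks, so the ring opens. C2-O7 breaks, and O7-C3 forms, so the hydroxyl group moves from C2 to the neighbouring carbon. C2 is left with no substituent, drawn with double bonds to both N9 and C3. N1 ends as a terminal nitrogen on C8, drawn with the negative charge, while C8 keeps its hydroxyl group and its positive charge. At the saddle point the reacting atoms form a ring of six atoms.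

How high is the barrier for opening a ring and shifting a hydroxyl group in one go? How much energy separates the open chain from the ring? And how much does either number move when the method changes while the structures stay as they were optimised?

The convention comes before any energy: barriers are counted from the minimum at the reactant end of the path; unless something else is named they are given in electronic energy, in the gas phase, at B3LYP-D3(BJ)/def2-SVP. For the climb the calculation gives a 102.3 kcal/mol barrier in electronic energy above the minimum at the reactant end of the path at B3LYP-D3(BJ)/def2-SVP in the gas phase. For the open chain against the ring it gives a reaction energy of 50.7 kcal/mol in electronic energy between the minima at the two ends of the path at B3LYP-D3(BJ)/def2-SVP in the gas phase.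

Next comes the same functional with its dispersion term taken away, where the calculation gives a 101.9 kcal/mol barrier in electronic energy above the minimum at the reactant end of the path at B3LYP/def2-SVP//B3LYP-D3(BJ)/def2-SVP in the gas phase. Seen from the other side, at B3LYP-D3(BJ)/def2-SVP, in electronic energy, the D3(BJ) dispersion term moves the barrier, counted from the minimum at the reactant end of the path, by 0.4 kcal/mol, which counts as about the same. The reaction energy there comes out as a reaction energy of 49.9 kcal/mol in electronic energy between the minima at the two ends of the path at B3LYP/def2-SVP//B3LYP-D3(BJ)/def2-SVP in the gas phase.

Then the two other functionals, both with the other basis set. One of them gives a 102.1 kcal/mol barrier in electronic energy above the minimum at the reactant end of the path at M06-2X/def2-TZVP//B3LYP-D3(BJ)/def2-SVP in the gas phase, along with a reaction energy of 50.3 kcal/mol in electronic energy between the minima at the two ends of the path at M06-2X/def2-TZVP//B3LYP-D3(BJ)/def2-SVP in the gas phase. Against the starting method, going from B3LYP-D3(BJ)/def2-SVP to M06-2X/def2-TZVP//B3LYP-D3(BJ)/def2-SVP, in electronic energy in the gas phase, moves the barrier, counted from the minimum at the reactant end of the path, by 0.2 kcal/mol, which counts as about the same.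

The remaining functional gives a 99.7 kcal/mol barrier in electronic energy above the minimum at the reactant end of the path at ωB97M-V/def2-TZVP//B3LYP-D3(BJ)/def2-SVP in the gas phase, along with a reaction energy of 50.2 kcal/mol in electronic energy between the minima at the two ends of the path at ωB97M-V/def2-TZVP//B3LYP-D3(BJ)/def2-SVP in the gas phase. As for the shift, going from B3LYP-D3(BJ)/def2-SVP to ωB97M-V/def2-TZVP//B3LYP-D3(BJ)/def2-SVP, in electronic energy in the gas phase, lowers the barrier, counted from the minimum at the reactant end of the path, by 2.6 kcal/mol.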